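All four paths start from the same two molecules and make the same kinds of bonds. The diene is `Cl[C:5]1=[CH:8]C[CH:3]=[CH:9]1`, a five-membered carbon ring with chlorine on C5, and the aldehyde is `c1coc([CH:2]=[O:7])n1`, with its carbonyl between C2 and O7. C3 and C8 are the two ends of the diene, and each stands next to the ring's methylene carbon. The ends are different: C8 is bonded directly to C5, the carbon with the chlorine, while C3 is separated from C5 by C9.

On every path the carbonyl adds across C3 and C8, and two bonds form, one carbon-carbon and one carbon-oxygen. C2-O7 drops to a single bond, C9-C5 rises to a double bond, and C3-C9 and C5-C8 each drop to a single bond. The chlorine stays on C5.

The paths part over which end takes which atom. On the para paths, C3-C2 and C8-O7 form. On the meta paths, C8-C2 and C3-O7 form. Each pair of bonds comes in an exo and an endo version, and that gives four products: the exo para path ends at `ClC1=C[C@@H]2C[C@H]1O[C@H]2c1ncco1`, the exo meta path at `ClC1=C[C@@H]2C[C@H]1[C@@H](c1ncco1)O2`, the endo para path at `ClC1=C[C@H]2C[C@@H]1O[C@H]2c1ncco1` and the endo meta path at `ClC1=C[C@@H]2C[C@H]1[C@H](c1ncco1)O2`. At each transition state the reacting atoms form a ring of six atoms.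

As a chemist at the hood I want to ask three things. How far have the two new bonds come at each transition state? How high is each barrier? And what differs between the four transition states?

For the bonds and charges that come up here, the bond orders are of Wiberg's kind, in the IAO basis and the charges are IAO charges, at B3LYP-D3(BJ)/def2-SVP. Starting with the exo para path, C3-C2 has covered 49% of the way to its product bond order at the transition state of the exo para path, and C8-O7 has covered 46% of the way to its product bond order. Turning to the exo meta path, C8-C2 has covered 53% of the way to its product bond order at the transition state of the exo meta path, and C3-O7 has covered 41% of the way to its product bond order. Then the endo para path: C3-C2 has covered 50% of the way to its product bond order at the transition state of the endo para path, and C8-O7 has covered 46% of the way to its product bond order. For this pair of bonds, at the transition state of the endo para path, C3-C2 and C8-O7 are about equally far along. Then the endo meta path: C8-C2 has covered 53% of the way to its product bond order at the transition state of the endo meta path, and C3-O7 has covered 41% of the way to its product bond order. Looking at the position of each saddle point along its path, the transition state is central in all four paths.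

Now for the heights. Energies are given in electronic energy at ωB97M-V/def2-TZVP//B3LYP-D3(BJ)/def2-SVP in the gas phase and a barrier is counted from the separated molecules, unless something else is named. The calculation gives a barrier on the exo para path of 19.7 kcal/mol in electronic energy above the separated molecules at ωB97M-V/def2-TZVP//B3LYP-D3(BJ)/def2-SVP in the gas phase. Next comes a barrier on the exo meta path of 17.1 kcal/mol in electronic energy above the separated molecules at ωB97M-V/def2-TZVP//B3LYP-D3(BJ)/def2-SVP in the gas phase. Then there is a barrier on the endo para path of 18.1 kcal/mol in electronic energy above the separated molecules at ωB97M-V/def2-TZVP//B3LYP-D3(BJ)/def2-SVP in the gas phase. The fourth is a barrier on the endo meta path of 15.7 kcal/mol in electronic energy above the separated molecules at ωB97M-V/def2-TZVP//B3LYP-D3(BJ)/def2-SVP in the gas phase.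

Within the meta pair, the endo meta path is favoured over the exo meta path, of the paths computed. Put side by side, from the endo meta path to the exo meta path the barrier in electronic energy above the separated molecules at ωB97M-V/def2-TZVP//B3LYP-D3(BJ)/def2-SVP in the gas phase goes up by 1.4 kcal/mol, from 15.7 kcal/mol to 17.1 kcal/mol. Staying with endo and swapping which end takes C2, from the endo meta path to the endo para path the barrier in electronic energy above the separated molecules at ωB97M-V/def2-TZVP//B3LYP-D3(BJ)/def2-SVP in the gas phase goes up by 2.4 kcal/mol, from 15.7 kcal/mol to 18.1 kcal/mol. Across the whole set, the lowest barrier in electronic energy above the separated molecules at ωB97M-V/def2-TZVP//B3LYP-D3(BJ)/def2-SVP in the gas phase in the series is 15.7 kcal/mol, on the endo meta path, and the highest barrier in electronic energy above the separated molecules at ωB97M-V/def2-TZVP//B3LYP-D3(BJ)/def2-SVP in the gas phase in the series is 19.7 kcal/mol, on the exo para path. The four barriers span a range of 4.0 kcal/mol between the lowest and the highest value of the barrier in electronic energy above the separated molecules at ωB97M-V/def2-TZVP//B3LYP-D3(BJ)/def2-SVP in the gas phase in the series.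

What do the reacting atoms carry at these transition states? For the exo pair, the optimised structures have -0.43 e on O7 at the transition state of the exo para path against -0.45 e on O7 at the transition state of the exo meta path. The endo pair has -0.43 e on O7 at the transition state of the endo para path against -0.45 e on O7 at the transition state of the endo meta path. At the carbonyl carbon there is 0.11 e on C2 at the transition state of the exo para path beside 0.12 e on C2 at the transition state of the exo meta path. The diene end bonding to C2 is C3 on the para paths and C8 on the meta paths. That end carries -0.13 e on C3 at the transition state of the exo para path beside -0.15 e on C8 at the transition state of the exo meta path.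

And what about the products? In rising order of the reaction energy in electronic energy between the separate, relaxed molecules of the two sides at ωB97M-V/def2-TZVP//B3LYP-D3(BJ)/def2-SVP in the gas phase: the exo meta path, -13.6 kcal/mol, and the endo meta path, -13.5 kcal/mol, and the exo para path, -13.0 kcal/mol, and the endo para path, -12.8 kcal/mol, about the same.

Finally, a second look at the meta pair: there is a barrier on the exo meta path of 14.0 kcal/mol in electronic energy above the separated molecules at B3LYP-D3(BJ)/def2-SVP in the gas phase. Beside it stands a barrier on the endo meta path of 12.7 kcal/mol in electronic energy above the separated molecules at B3LYP-D3(BJ)/def2-SVP in the gas phase.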